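Which bonds change in the step `c1(c(C)c(c(cc1C(=O)N(C[CH:3]=[CH2:8])c1[c:7]c(ccc1N1CCN(CC1)C)C#CCNC([C@H](N)C(C)C)=O)N)F)Cl>>Fc1c(cc(C(N2c3[c:7](c(C#CCNC(=O)[C@H](N)C(C)C)ccc3N3CCN(C)CC3)[C@H:3]([CH2:8])C2)=O)c(Cl)c1C)N`, how long are they at the saddle point, and how large is the barrier?

C3-C7 forms and C8-C3 becomes single; no bond is drawn as broken. The reaction is a five-membered ring closure by an aryl radical on an allyl group. In the reactant, C7 is the ring carbon that carries the unpaired electron. Its neighbours in the ring are the carbon bearing the amide nitrogen and the carbon bearing the alkynyl chain. The methylpiperazine group stands on the ring carbon next to the one bearing the amide nitrogen, on the side away from C7. C3 is the inner carbon of the allyl group, bonded to C8 and to the methylene on the amide nitrogen. C3 and C7 are linked through that methylene, the amide nitrogen and one ring carbon, so the new bond closes a ring. In the product, C3 is a stereocentre bonded to C7, and C8 is a methylene end carrying the unpaired electron.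

How far apart are C3 and C7 at the transition state, and how long is C8-C3 there? The optimised structure shows C3-C7 at 2.35 Å at the transition state, beside C8-C3 at 1.34 Å at the saddle. For comparison, C8-C3 appears with C8-C3 measuring 1.32 Å at the path's start and with C8-C3 at 1.49 Å at the path's product end. The new bond shows C3-C7 at 1.52 Å at the product end.

How high does the barrier lie, and what is the reaction energy? For the energies, barriers start from the starting minimum, in gas-phase electronic energy. Behind both geometries and energies stands OrbMol v2, a neural network potential. The calculation gives this step a 4.2 kcal/mol barrier. Beside the barrier stands a -37.7 kcal/mol reaction energy from one end of the path to the other. A single initial conformer stands behind the barrier. The potential imitates ωB97M-V in def2-TZVPD.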